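When a three-atom oxide unit closes onto a substituted alkene, how far have the two new bonds come at the saddle point, and do they come there evenly? The case at hand is `[CH2:7]=[O+:5][O-:2].O=C[C:9](F)=[CH2:4]>>O=C[C@@:9]1(F)[CH2:7][O:5][O:2][CH2:4]1`. To fix the names, partner A is `[CH2:7]=[O+:5][O-:2]`, which bears O2, O5 and C7, and partner B is `[CH2:4]=[C:9](F)C=O`, which bears C4 and C9. Read from the drawn structures, C7-C9 forms and O2-C4 forms, and the product is a five-membered ring that holds the oxygen-oxygen link. The double bond C7-O5 drops to a single bond, and C9-C4 drops to a single bond as well. The two ends of the alkene are unlike: C9 bears both the fluorine atom and the formyl group, whereas C4 is a plain methylene end. The two ends of the other molecule differ too, a methylene carbon at C7 and a formally negative oxygen at O2. What is open, then, is the geometry of the endo transition state, with the formyl group s-cis to the C9-C4 double bond, and the balance between its two contacts.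

The optimised saddle point has C7-C9 at 2.56 Å and O2-C4 at 2.25 Å at the transition state. For reference, the closed ring shows C7-C9 measuring 1.55 Å at the product end of the path and O2-C4 measuring 1.42 Å. Distances alone set a carbon-carbon contact against a carbon-oxygen contact, and a second yardstick is useful; by bond order is meant the Wiberg bond order in the IAO basis, by charge the IAO charge. On that yardstick, the bond order of C7-C9 at the transition state, 0.15, is smaller than that of O2-C4, 0.23. Counted against the whole change that each bond has to make, O2-C4 and C7-C9 are about equally far along at the transition state. As to the place along the path, this is an early transition state.

Which molecule gives electrons to the other? For the energies that enter from here on, the level is B3LYP-D3(BJ)/def2-SVP in the gas phase and the energies are given in electronic energy, unless something else is named; a barrier is counted from the separated molecules. The frontier orbitals offer one reading, in that the gap from the HOMO of partner A to the LUMO of partner B, 4.4 eV, is smaller than the gap from the HOMO of partner B to the LUMO of partner A, 5.1 eV. The charge analysis adds that partner A has given up 0.03 e of charge at the transition state.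

What does it cost to bring each molecule into its shape at the saddle point? In the computed decomposition, the electronic distortion energy of partner A at B3LYP-D3(BJ)/def2-SVP in the gas phase, 2.0 kcal/mol, and that of partner B, 1.7 kcal/mol, are about the same. Set against these costs is an electronic interaction energy of -10.9 kcal/mol between the two distorted partners at the transition state at B3LYP-D3(BJ)/def2-SVP in the gas phase.

How high is the climb itself? The calculation returns a barrier of -7.3 kcal/mol in electronic energy above the separated molecules at B3LYP-D3(BJ)/def2-SVP in the gas phase. The step ends with a -63.0 kcal/mol reaction energy in electronic energy between the separate, relaxed molecules of the two sides at B3LYP-D3(BJ)/def2-SVP in the gas phase.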